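Two ring bonds break, read straight off the drawing: `C[CH:4]1[NH:6][CH:2](C)[CH:7](C)[CH:5]1N>>C[CH-:4]/[NH+:6]=[CH:2]/C.C/[CH:7]=[CH:5]\N`. The reactant is a five-membered ring with one nitrogen, three methyl groups and an amino group. C5-C4 breaks and C2-C7 breaks, and the ring comes apart into a three-atom ylide fragment and an amino-substituted alkene. In the calculation, where the path ends, the product molecules lie side by side in one complex.

The Wiberg bond orders (IAO basis, at B3LYP-D3(BJ)/def2-SVP) of the bonds that change, each at the reactant end of the path, at the transition state and at the product end: C5-C4 0.95, 0.26, 0.01; C2-C7 0.97, 0.31, 0.01; C4-N6 1.00, 1.25, 1.35; C5-C7 0.96, 1.51, 1.79; C2-N6 1.00, 1.30, 1.38.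

The synchronicity at the transition state is 0.97: it is counted only over the bonds that form or break (C5-C4 and C2-C7), not over those that only change their order, and 1 would mean that all of them have gone through the same share of their change in bond order.

Atom by atom, the IAO charge, at B3LYP-D3(BJ)/def2-SVP, in e at the reactant end of the path, the transition state, the product end: C4 -0.01, -0.18, -0.22; C5 -0.01, -0.06, -0.03; C7 -0.12, -0.21, -0.23; C2 0.01, -0.09, -0.19; N6 -0.41, -0.16, -0.08.

C4 is the ring carbon that carries a methyl group and sits between the ring nitrogen and the carbon bearing the amino group; in the ylide it is drawn with the formal negative charge. By the computed charges, among the labelled atoms C4 has become more negative by 0.17 e on the way to the transition state, more than any other. N6 is the ring nitrogen, bonded to one hydrogen and flanked by two methyl-bearing carbons; in the ylide it is drawn with the formal positive charge and a double bond to one of its carbon neighbours. For this side of the fragment, among the labelled atoms N6 has become more positive by 0.25 e on the way to the transition state, more than any other.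

Most of the shift in charge on the labelled atoms is done by the transition state.

Reactant end of the path, transition state, product end: in that order, the sum of the Wiberg orders of the changing bonds that end at one atom: C4 (C5-C4 and C4-N6): 1.95, 1.51, 1.36, the transition state's neither the lowest nor the highest of the three by as much as 0.10; N6 (C4-N6 and C2-N6): 2.00, 2.55, 2.73, the transition state's neither the lowest nor the highest of the three by as much as 0.10.

For opening the ring at C5-C4 and C2-C7 the calculation gives a 73.2 kcal/mol barrier in electronic energy above the minimum at the reactant end of the path at ωB97M-V/def2-TZVP//B3LYP-D3(BJ)/def2-SVP in the gas phase.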